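`C[C:10]#[N+:3][CH-:5][C:4](C(F)(F)F)=[C:7](C)[CH3:9]>>C/[CH:10]=[N:3]/[CH:5]=[C:4](/C(F)(F)F)[C:7](C)=[CH2:9]`

`C[C:10]#[N+:3][CH-:5][C:4](C#N)=[C:7](C)[CH3:9]>>C/[CH:10]=[N:3]/[CH:5]=[C:4](/C#N)[C:7](C)=[CH2:9]`

The two reactions drawn here belong to one class: read from left to right, each is a [1,6] shift of hydrogen from a methyl group, cis to the dipole on the far carbon of the vinyl group, to the nitrile carbon of a C-vinyl nitrile ylide, giving a 2-azatriene.

The single change between the two structures is the group on C4: a trifluoromethyl group in the trifluoromethyl member, a cyano group in the cyano member. The rest of the skeleton is the same. In each starting ylide, C10 carries a methyl group and is triply bonded to N3, which bears the positive charge. N3 is joined to C5, a CH carbon with the negative charge. C5 is joined to C4, and C4 is double-bonded to C7, which carries two methyl groups. One of these is C9, and H9 is one of its hydrogens.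

In both members the H9-C9 bond breaks and the H9-C10 bond forms. C9-C7 rises to a double bond, C4-C5 rises to a double bond, and C7-C4 drops to a single bond. The changed group stays on C4, which is neither of the carbons that exchange H9 and is next to neither: C7 stands between C4 and C9, and C5 and N3 stand between C4 and C10.

Each product is an uncharged azatriene, with double bonds between C10 and N3, C5 and C4, and C7 and C9. C10 now bears the former H9, and C9 is a methylene end.

The level and the medium stay the same throughout: B3LYP-D3(BJ)/def2-SVP, in the gas phase; the zero of both barriers is the reactant at its lowest located minimum; both kinds of energy rest on the geometries computed at B3LYP-D3(BJ)/def2-SVP, and the harmonic frequencies are computed there too; at 1.0 kcal/mol or less a gap counts as too close to call; for the free energies every molecule counts as an ideal gas at 1 atm and 298.15 K.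

In electronic energy, the trifluoromethyl member has a barrier of 9.0 kcal/mol and the cyano member one of 12.1 kcal/mol, a gap of 3.1 kcal/mol with the trifluoromethyl member as the lower.

The trifluoromethyl member's barrier stands at 8.2 kcal/mol and the cyano member's at 11.6 kcal/mol in free energy: the two lie 3.4 kcal/mol apart, and the trifluoromethyl member has the lower barrier.

With the change of the kind of energy the trifluoromethyl member's barrier moves by -0.8 kcal/mol and the cyano member's by -0.5 kcal/mol; taken as the cyano member's barrier less the trifluoromethyl member's, the gap is +3.1 kcal/mol in electronic energy and +3.4 kcal/mol in free energy, a move of 0.3 kcal/mol.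

Among 123 counted pairs that 113 reactions of the class form, the sizes of the moves have these medians: 0.7 kcal/mol for a barrier, 0.3 kcal/mol for a gap; for eight of ten gaps the move is 0.8 kcal/mol or less; taken over the 40 pairs whose gap is called in electronic energy: the same order in free energy in 30, the other order in none, too close to call in 10; the class's count takes in this pair too.

For a further pair of this class, the gap in electronic energy carries over to free energy as it is, within 0.8 kcal/mol in eight cases of ten; a barrier by itself moves by 0.7 kcal/mol in the median, at least twice as far as a gap (0.3 kcal/mol); the 0.8 kcal/mol comes from the spread of the gaps' moves and says nothing of the error of the harmonic treatment.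

The gap of this pair moves by 0.3 kcal/mol, which lies within the 0.8 kcal/mol that covers eight cases of ten; the trifluoromethyl member has the lower barrier in electronic energy and in free energy alike: the order holds.

How often such an estimate holds was counted on some computed cases of the class; for further cases it may hold less often.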